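I start with what is drawn. The reactant is `C[C:1](=O)[O:2][C:5](=O)[OH:4]`. C1 carries a methyl group and a carbonyl oxygen. O2 is the bridge between C1 and C5. C5 carries a carbonyl oxygen of its own and the hydroxyl oxygen O4. So two carbonyl carbons hang on one oxygen, and one of them also holds a hydroxyl group.

Now the products. They are `C[C:1](=O)[OH:4]` and `O=[C:5]=[O:2]`. I follow the labels. O4 ends up on C1, so C1-O4 forms. O2 leaves with C5, so C1-O2 breaks. O4 leaves C5, so C5-O4 breaks. C5-O2 rises to a double bond. The hydrogen stays on O4 throughout. That settles the bookkeeping: the hydroxyl group moves from one carbonyl carbon to the other, and the bridge oxygen goes off with the small fragment.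

At the saddle point the reacting atoms C1, O2, C5 and O4 form a ring of four atoms. The saddle point and the minima on both sides were optimised at B3LYP-D3(BJ)/def2-SVP. The other levels are single points on those geometries.

Two things are open. How high is the climb through this ring? How much does that number move when the level changes?

I fix the convention: unless something else is named, an energy here is an electronic energy at B3LYP-D3(BJ)/def2-SVP in the gas phase, and a barrier is counted from the minimum at the reactant end of the path.

Shifts come before totals. I take away the dispersion term and keep the basis set. The calculation says that going from B3LYP-D3(BJ)/def2-SVP to B3LYP/def2-SVP//B3LYP-D3(BJ)/def2-SVP, in electronic energy in the gas phase, moves the barrier, counted from the minimum at the reactant end of the path, by 0.9 kcal/mol, which counts as about the same.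

Then I go to the other level on my list. Here the calculation says that going from B3LYP-D3(BJ)/def2-SVP to ωB97M-V/def2-TZVP//B3LYP-D3(BJ)/def2-SVP, in electronic energy in the gas phase, raises the barrier, counted from the minimum at the reactant end of the path, by 1.1 kcal/mol.

Now the barriers themselves, in the same order of levels. For the geometry's own level the calculation gives a 36.7 kcal/mol barrier in electronic energy above the minimum at the reactant end of the path at B3LYP-D3(BJ)/def2-SVP in the gas phase.

The next level gives a 37.6 kcal/mol barrier in electronic energy above the minimum at the reactant end of the path at B3LYP/def2-SVP//B3LYP-D3(BJ)/def2-SVP in the gas phase.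

The remaining level gives a 37.7 kcal/mol barrier in electronic energy above the minimum at the reactant end of the path at ωB97M-V/def2-TZVP//B3LYP-D3(BJ)/def2-SVP in the gas phase.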